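`CCC[C:4]#[N+:7][S-:3].CCOC(=O)[C:2]#[CH:9]`

Look at what sits on the reacting atoms as drawn. In the chain C4, N7, S3, a propyl group hangs on C4, nitrogen carries the formal plus charge, and the sulfur at the far end carries the formal minus charge. The other molecule has a triple bond between C2 and C9, with the ester group on C2 and a bare hydrogen on C9. The reaction as drawn is `CCC[C:4]#[N+:7][S-:3].CCOC(=O)[C:2]#[CH:9]>>CCC[c:4]1[n:7][s:3][cH:9][c:2]1C(=O)OCC`.

As drawn, from left to right, this step is a 1,3-dipolar cycloaddition of a nitrile sulfide to an alkyne.

C4-C2 and S3-C9 form. The product is a five-membered ring with the propyl and ester groups on neighbouring carbons.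

The forecaster reasoned that this nitrile sulfide was a high-energy dipole with weak nitrogen-sulfur bonding. Such a dipole should bend easily toward the transition state, and the forecaster judged that this would keep the barrier down. The forecaster reasoned as well that the unstable starting dipole and the aromatic ring of the product would both pay into the reaction energy.

Now for the height of the climb: what follows is electronic energy at ωB97M-V/def2-TZVP on geometries from B3LYP-D3(BJ)/def2-SVP in the gas phase wherever nothing else is named, with each barrier counted from the separated molecules. Bare electronic energy comes first, and here the saddle point shows a barrier in electronic energy above the separated molecules at ωB97M-V/def2-TZVP//B3LYP-D3(BJ)/def2-SVP in the gas phase that comes to 4.9 kcal/mol. The blind forecast of 12.0 kcal/mol for the barrier in electronic energy above the separated molecules at ωB97M-V/def2-TZVP//B3LYP-D3(BJ)/def2-SVP in the gas phase was 7.1 kcal/mol too high.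

Next comes zero-point energy, which gives a barrier in electronic energy with zero-point energy above the separated molecules at ωB97M-V/def2-TZVP//B3LYP-D3(BJ)/def2-SVP in the gas phase that comes to 5.5 kcal/mol. Enthalpy brings a barrier in enthalpy above the separated molecules at ωB97M-V/def2-TZVP//B3LYP-D3(BJ)/def2-SVP in the gas phase that comes to 5.3 kcal/mol. Harmonic free energy brings a barrier in free energy (harmonic, 1 atm) above the separated molecules at ωB97M-V/def2-TZVP//B3LYP-D3(BJ)/def2-SVP in the gas phase that comes to 17.7 kcal/mol.

The treatment of low modes after Grimme gives each vibration an entropy between that of a harmonic oscillator and that of a free rotor, closer to the rotor the softer the vibration, while zero-point energy and enthalpy stay harmonic. With that treatment the step carries a barrier in free energy (low modes after Grimme, 1 atm) above the separated molecules at ωB97M-V/def2-TZVP//B3LYP-D3(BJ)/def2-SVP in the gas phase that comes to 18.8 kcal/mol.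

The standard state is the last thing to settle. The harmonic route then gives a barrier in free energy (harmonic, 1 M) above the separated molecules at ωB97M-V/def2-TZVP//B3LYP-D3(BJ)/def2-SVP in the gas phase that comes to 15.8 kcal/mol, and the low-mode route gives a barrier in free energy (low modes after Grimme, 1 M) above the separated molecules at ωB97M-V/def2-TZVP//B3LYP-D3(BJ)/def2-SVP in the gas phase that comes to 16.9 kcal/mol.

Where does the count begin? The calculation also finds a barrier in electronic energy above the complex of the two partners at ωB97M-V/def2-TZVP//B3LYP-D3(BJ)/def2-SVP in the gas phase that comes to 14.3 kcal/mol. On the free-energy side the same starting point gives a barrier in free energy (harmonic, 1 M) above the complex of the two partners at ωB97M-V/def2-TZVP//B3LYP-D3(BJ)/def2-SVP in the gas phase that comes to 15.4 kcal/mol.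

Where does the step lead? The path closes with a -82.3 kcal/mol reaction energy in electronic energy between the minima at the two ends of the path at ωB97M-V/def2-TZVP//B3LYP-D3(BJ)/def2-SVP in the gas phase. The step also has a -75.4 kcal/mol reaction energy in electronic energy between the minima at the two ends of the path at B3LYP-D3(BJ)/def2-SVP in the gas phase. The full reaction comes to a -92.6 kcal/mol reaction energy in electronic energy between the separate, relaxed molecules of the two sides at ωB97M-V/def2-TZVP//B3LYP-D3(BJ)/def2-SVP in the gas phase. The blind forecast of -75.0 kcal/mol for the reaction energy in electronic energy between the separate, relaxed molecules of the two sides at ωB97M-V/def2-TZVP//B3LYP-D3(BJ)/def2-SVP in the gas phase was 17.6 kcal/mol too high.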